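Bond to break in `C[C@H:8]1[S:5][CH:2]=[C:7]1Br>>C/[CH:8]=[C:7](\Br)[CH:2]=[S:5]`: S5-C8, and no bond forms between atoms that were unbonded. As drawn, from left to right, this step is a four-electron ring opening of a 2H-thiete. The reactant is a four-membered sulfur ring. Its atoms run S5, C2, C7, C8, with the double bond between C2 and C7 and with S5 bonded to both C2 and C8. C8 is a stereocentre carrying the methyl group and one hydrogen, C7 carries the bromine, and C2 carries one hydrogen. The product is an open-chain thioaldehyde, with S5 at the end of the chain, bonded to C2 alone. S5-C2 rises to a double bond, C7-C8 rises to a double bond, and C2-C7 drops to a single bond. C8 is an alkene carbon on this side, and the drawing has its methyl group and the bromine on C7 on the same side of C7-C8. The geometries come from B3LYP-D3(BJ)/def2-SVP and stay the same at both levels; a reaction energy is the difference between the reactant and the product, each at its lowest located minimum; the energies are electronic, in the gas phase. For this step the calculation gives a reaction energy of -2.5 kcal/mol at M06-2X/def2-TZVP and of -1.6 kcal/mol at ωB97M-V/def2-TZVP: a shift of +0.9 kcal/mol. Within the class, over 106 counted steps, the median shift is +1.4 kcal/mol, with eight of ten between +0.6 kcal/mol and +2.1 kcal/mol; among those counted, this step lies inside that span. With a further step of this class in hand, add 1.4 kcal/mol to the value at M06-2X/def2-TZVP, and the result estimates that step's reaction energy at ωB97M-V/def2-TZVP, with a margin of 0.8 kcal/mol (how far that span reaches from its median); it is the shift's spread that the margin measures: how near either level comes to the true value is another matter; the margin, 0.8 kcal/mol, is more than half of the median's 1.4 kcal/mol: the rule tells which way the reaction energy shifts rather than by how much. On this step: -2.5 kcal/mol plus 1.4 kcal/mol gives -1.1 kcal/mol, against -1.6 kcal/mol at ωB97M-V/def2-TZVP; the two values lie 0.5 kcal/mol apart, inside the margin; if the 1.4 kcal/mol is left out, the gap comes to 0.9 kcal/mol.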